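`COc1ccc(/[C:3]([CH3:6])=[CH:5]/[CH:8]=[O:1])cc1>>COc1ccc([C:3](=[CH2:6])/[CH:5]=[CH:8]\[OH:1])cc1`

`CC/[C:3]([CH3:6])=[CH:5]/[CH:8]=[O:1]>>CC[C:3](=[CH2:6])/[CH:5]=[CH:8]\[OH:1]`

Taken from left to right as drawn, each of the two reactions is a [1,5] sigmatropic shift of hydrogen from a methyl group, cis to the carbonyl group, to the oxygen of an enone or enal, giving a dienol.

Both the 4-methoxyphenyl member and the ethyl member share one chain of reacting atoms, O1, C8, C5, C3 and C6, and one further reacting atom, H6. On the left-hand side of each stands an enal: C8 bears the carbonyl oxygen O1, C5 is doubly bonded to C3, and C3 bears the methyl carbon C6, which carries H6. On the right-hand side of each stands a dienol, with a hydroxyl group at O1 on C8 and a methylene end at C6. The right-hand side has a new O1-H6 bond, and the C6-H6 bond is gone. C6-C3 rises to a double bond, and so does C5-C8. C3-C5 drops to a single bond, and so does C8-O1. The one group that is changed stands on C3, an atom whose bonds change, on both sides of each reaction. In the ethyl member that group is an ethyl group, joined to C3 through its methylene carbon. In the 4-methoxyphenyl member it is a 4-methoxyphenyl group, joined to C3 through a ring carbon. The ring of this group has six atoms, and its methoxy group stands on the ring atom opposite that carbon.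

The four reaction energies are electronic energies, computed for the gas phase; which member has the lower, that is the more negative, reaction energy is said only for differences above 1.0 kcal/mol; the structures of reactants and products were optimised once, at B3LYP-D3(BJ)/def2-SVP, and both levels use them; for both members the reaction energy is taken between the reactant and the product, each at its lowest located minimum, right-hand side less left-hand side. For the reaction energy at B3LYP-D3(BJ)/def2-SVP the calculation returns 9.7 kcal/mol for the 4-methoxyphenyl member and 10.7 kcal/mol for the ethyl member; the two differ by 1.0 kcal/mol: too close to call. The reaction energies at ωB97M-V/def2-TZVP are 7.7 kcal/mol (the 4-methoxyphenyl member) and 9.3 kcal/mol (the ethyl member); the two differ by 1.6 kcal/mol, with the 4-methoxyphenyl member the lower. The difference, the ethyl member's reaction energy less the 4-methoxyphenyl member's, is what a formal exchange would cost or give: the ethyl member's reaction forwards together with the 4-methoxyphenyl member's backwards. The shifts from B3LYP-D3(BJ)/def2-SVP to ωB97M-V/def2-TZVP are -2.0 kcal/mol (the 4-methoxyphenyl member) and -1.4 kcal/mol (the ethyl member); the difference was +1.0 kcal/mol and becomes +1.6 kcal/mol: a change of 0.6 kcal/mol. In this class, where 148 pairs of 120 reactions are counted, signs aside, the median is 0.8 kcal/mol for a reaction energy's shift and 0.6 kcal/mol for a difference's change, and 1.2 kcal/mol bounds the change in eight pairs out of ten; a lower member can be named at B3LYP-D3(BJ)/def2-SVP in 89 pairs: at ωB97M-V/def2-TZVP the same member is lower in 65, the other in 1, and the call is too close in 23; this pair is one of the pairs counted for the class. Looking ahead to the next pair of this class, no correction is applied: the difference at B3LYP-D3(BJ)/def2-SVP is taken over at ωB97M-V/def2-TZVP, and eight times out of ten that misses by 1.2 kcal/mol or less; in 65 of the 89 ranked pairs the lower member stays the same; a difference changes by 0.6 kcal/mol in the median, a reaction energy on its own shifts by 0.8 kcal/mol: more, though not twice as much; agreement between the two settings is counted; the accuracy of either level is a separate matter. For this pair the rule is off by 0.6 kcal/mol, a miss within the 1.2 kcal/mol that covers eight pairs in ten; the call is too close at B3LYP-D3(BJ)/def2-SVP; at ωB97M-V/def2-TZVP the lower reaction energy belongs to the 4-methoxyphenyl member.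

How often such an estimate holds was counted on some computed cases of the class; for further cases it may hold less often.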